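In `F[C:2]1=[CH:7][CH2:9][S:4][CH:8]=[CH:5]1>>F/[C:2]([CH:7]=[CH2:9])=[CH:5]/[CH:8]=[S:4]` the one substituent, a fluorine, sits on C2, two bonds along the ring from C9, while C9 bears two hydrogens and S4 bears nothing beyond its two ring neighbours C9 and C8. As drawn, from left to right, this step is a six-electron ring opening of a 2H-thiopyran, in which the bond from sulfur to the saturated ring carbon breaks, to an open-chain thiocarbonyl compound with a cis middle double bond. The six-membered ring holds two double bonds, C2 to C7 and C5 to C8, linked through the single bond C2-C5. S4-C9 breaks and the ring opens into a chain. C7-C2 and C5-C8 each drop to a single bond, while C9-C7, C2-C5 and S4-C8 each rise to a double bond. S4 now ends the chain as a thiocarbonyl sulfur on C8, C9 is a terminal methylene, and C2 bears a vinyl group beside its fluorine. Gas phase, electronic energies, barriers from the reactant at its lowest located minimum; the geometries come from B3LYP-D3(BJ)/def2-SVP. This step's barrier reads 27.8 kcal/mol at M06-2X/def2-TZVP and 28.7 kcal/mol at ωB97M-V/def2-TZVP, a move by +0.9 kcal/mol. The median move among 290 steps of its class computed alike is +1.2 kcal/mol; eight of ten are found in the span from +0.8 kcal/mol to +1.4 kcal/mol: this step lies inside that span. What carries over to a next step computed alike is the barrier at M06-2X/def2-TZVP plus the class's median, with an allowance of 0.4 kcal/mol, as an estimate of the barrier at ωB97M-V/def2-TZVP: eight of ten or more of the steps counted came within the allowance. By themselves this step's two barriers differ by 0.9 kcal/mol; after the median is added the sum, 29.0 kcal/mol, stands 0.3 kcal/mol away, within the allowance. This step belongs to the 290 steps counted.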